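The question is which bonds change, and between which atoms, in the step `C[C:8](C)=[C:2]=O.COC[C:1]#[C:4]C>>COC[C:1]1=[C:4](C)[C:2](=O)[C:8]1(C)C`.

The step drawn here, read from left to right, is a [2+2] cycloaddition of a ketene with an alkyne to a cyclobutenone.

Two bonds have to be made, C8-C1 and C2-C4, and the drawing shows no pair of atoms parted. C8-C2 drops to a single bond, and C4-C1 goes from a triple bond to a double bond. On the left stand two molecules. The ketene `C[C:8](C)=[C:2]=O` has C8 as its substituted end, with two methyl groups on it, and C2 as its central carbon, which carries the oxygen. The alkyne `C[C:4]#[C:1]COC` is an internal one with two different ends: C1 bears a methoxymethyl group, and C4 bears a methyl group. On the right stands one molecule, the cyclobutenone `COC[C:1]1=[C:4](C)[C:2](=O)[C:8]1(C)C`, whose ring has four carbon atoms. The drawing fixes one orientation of the two partners: the alkyne carbon with the methoxymethyl group takes the carbon with the two methyl groups as its new neighbour, and the alkyne carbon with the methyl group takes the carbon that bears the oxygen. In the product, C8 is a quaternary carbon and C2 a ketone carbon, while C1 and C4 are the two ends of the ring double bond.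

The level is B3LYP-D3(BJ)/def2-SVP in the gas phase, for geometries and harmonic frequencies too; throughout this class two molecules become one; the two reaction energies told here are taken between the separate, relaxed molecules of the two sides, as the product side's energy less the reactant side's. The electronic reaction energy of this step, -47.3 kcal/mol, becomes -43.7 kcal/mol with zero-point energy: the correction amounts to +3.6 kcal/mol. Every vibration keeps some energy even at absolute zero, its zero-point energy; where two molecules join, part of their translation and rotation turns into new vibrations, which add to the product side's zero-point energy. For the 22,029 computed steps of whatever class in which two molecules become one, the largest with 28 non-hydrogen atoms, the corrections have their median at +4.5 kcal/mol; +3.4 kcal/mol to +5.6 kcal/mol holds four in five; for a similar step of a class not counted here: add 4.5 kcal/mol to its electronic reaction energy; margin 1.1 kcal/mol. That count is mostly of cycloadditions, though, and a whole class of any kind can lie outside its margin. For the 76 steps counted in this class alone the correction has a median of +4.0 kcal/mol and spans +3.5 kcal/mol to +5.2 kcal/mol in four cases of five; this step's own correction lies inside that range. On a further step of the class the estimate of the reaction energy with zero-point energy is its electronic reaction energy plus 4.0 kcal/mol, give or take 1.2 kcal/mol, that range's farthest reach from its median; the two margins come from how far the corrections scatter; the error of the level itself is in neither. Worked on this step, the rule by the count of molecules gives -42.8 kcal/mol; computed: -43.7 kcal/mol; 0.9 kcal/mol apart, inside the count's margin of 1.1 kcal/mol. The class's rule, worked likewise: -47.3 kcal/mol plus 4.0 kcal/mol gives -43.3 kcal/mol, 0.4 kcal/mol from the computed -43.7 kcal/mol, inside the class's margin of 1.2 kcal/mol; on this step the class's rule is the closer of the two.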